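In `CCC(=O)/[C:4](=[C:1](\C)[N-:2][N+:10]#[C:5]C)[CH3:8]>>CCC(=O)[C:4](/[C:1](C)=[N:2]\[N:10]=[CH:5]\C)=[CH2:8]`, one bond has to be made and one broken: H8-C5 forms and H8-C8 breaks. The step drawn here, read from left to right, is a [1,6] shift of hydrogen from a methyl group, cis to the dipole on the far carbon of the vinyl group, to the nitrile carbon of an N-vinyl nitrile imine, giving an azine. This shift is one of two rival steps of this nitrile imine, and this calculation does not show it to beat the other, ring closure to a 4H-pyrazole.

What surrounds the moving hydrogen? C8 is a methyl carbon on C4, and C4 also carries a propanoyl group and is doubly bonded to C1. C1 bears a methyl group and N2, which has the formal negative charge. N2 is joined to N10, which has the formal positive charge and a triple bond to C5, and C5 carries a methyl group of its own. On the product side, C8 is a methylene end doubly bonded to C4, C4-C1 is single, C1-N2 is double, N10-C5 is double, and the former H8 sits on C5.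

What has to be known next? Where does H8 stand at the transition state: close to C8, close to C5, or between them? How far have the other bonds moved with it? Does H8 carry charge across?

The yardstick is H8-C8 at 1.10 Å at the reactant end of the path and H8-C5 at 1.10 Å at the product end of the path. Between these ends, the optimised structure has lengths of 1.39 Å for H8-C5 and 1.31 Å for H8-C8 at the transition state. Lengths of two different bonds are a poor measure of progress on their own, and bond orders are the next thing to ask for. Charges are IAO charges and bond orders are Wiberg bond orders in the IAO basis, at B3LYP-D3(BJ)/def2-SVP. The calculation finds H8-C5 with a bond order of 0.40 at the transition state and H8-C8 with a bond order of 0.52. In terms of progress, H8-C5 has made 43% of its change in bond order, and H8-C8 has made 45% of its change in bond order. At the transition state, H8-C8 and H8-C5 are about equally far along.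

And the rest of the chain? Its bonds stand with C8-C4 with a bond order of 1.25 at the transition state, C4-C1 with a bond order of 1.36 and C1-N2 with a bond order of 1.38. The bond drawn triple in the reactant appears as N10-C5 with a bond order of 2.02.

Now the charge question. The migrating atom has a charge of 0.12 e on H8 at the reactant end of the path and a charge of 0.12 e on H8 at the transition state. The carbon it leaves has a charge of -0.39 e on C8 at the reactant end of the path and a charge of -0.31 e on C8 at the transition state, and the carbon it joins has a charge of 0.05 e on C5 at the reactant end of the path and a charge of 0.06 e on C5 at the transition state.

Where does this structure lie between the two ends? On average the two forming and breaking bonds stand at 44% of their change in bond order, with a synchronicity of 0.98 at the transition state. The saddle point is central, and along the path the bonds change in one stage.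

How high is the climb, and where does it end? The setting, unless another is named: electronic energy, PBE0-D3(BJ)/def2-TZVP//B3LYP-D3(BJ)/def2-SVP, the gas phase, with a barrier measured from the reactant at its lowest located minimum. The calculation gives a barrier that comes to 22.1 kcal/mol in electronic energy above the reactant at its lowest located minimum at PBE0-D3(BJ)/def2-TZVP//B3LYP-D3(BJ)/def2-SVP in the gas phase. The step ends with a reaction energy that comes to -20.3 kcal/mol in electronic energy between the reactant and the product, each at its lowest located minimum at PBE0-D3(BJ)/def2-TZVP//B3LYP-D3(BJ)/def2-SVP in the gas phase. For steps of this kind the more reliable ωB97M-V/def2-TZVP puts the reaction energy about 7 kcal/mol lower than PBE0-D3(BJ)/def2-TZVP does, which would make it about -27 kcal/mol for this step.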